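Which groups sit on the reacting atoms? The reaction as drawn is `[CH3:9][OH:7].c1ccc(/[N:6]=[CH:8]/c2ccncc2)cc1>>[CH2:9]=[O:7].c1ccc([NH:6][CH2:8]c2ccncc2)cc1`. As drawn, from left to right, this step is an uncatalysed transfer of two hydrogens from an alcohol to an imine.

On the left, the alcohol is methanol. Its carbon, C9, bears O7 and three hydrogens, one of them named H9. O7 bears C9 and H7. Neither atom carries a further carbon group.

The imine has a double bond between C8 and N6. N6 bears a phenyl ring and no hydrogen. C8 bears a pyridine ring and one hydrogen, and the ring nitrogen stands three bonds round from the carbon joined to C8.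

Which bonds change, and between which atoms? Two hydrogens change partners. H9 starts on C9 and ends on C8: H9-C9 breaks and H9-C8 forms. H7 starts on O7 and ends on N6: O7-H7 breaks and H7-N6 forms. The two pairs of heavier atoms stay joined: C9-O7 rises to a double bond, and C8-N6 drops to a single bond. The phenyl ring, the pyridine ring and the two hydrogens that stay on C9 stand outside these changes.

What is new on the right? From the alcohol comes formaldehyde, `[CH2:9]=[O:7]`, in which C9 bears two hydrogens and a double bond to O7. From the imine comes the amine `c1ccc([NH:6][CH2:8]c2ccncc2)cc1`. Its C8 now bears the former H9 and its original hydrogen, and its N6 now bears the former H7.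

On geometries from B3LYP-D3(BJ)/def2-SVP throughout: electronic energies in the gas phase, with barriers from the separated molecules. -6.8 kcal/mol: by so much this step's barrier moves from B3LYP/def2-SVP, 26.7 kcal/mol, to B3LYP-D3(BJ)/def2-SVP, 19.9 kcal/mol. Among the 31 steps of its class computed alike the median move is -6.7 kcal/mol; between -9.0 kcal/mol and -5.8 kcal/mol lie eight of ten: this step lies inside that span. Add the class's median to a barrier at B3LYP/def2-SVP: in eight of ten or more of these steps the sum lay within 2.3 kcal/mol of the barrier at B3LYP-D3(BJ)/def2-SVP; on a next step of the class allow for as much. Tried on this step: 20.0 kcal/mol expected, 19.9 kcal/mol found at B3LYP-D3(BJ)/def2-SVP: off by 0.1 kcal/mol, inside the allowance. B3LYP-D3(BJ)/def2-SVP puts this step's barrier too low: on the same geometries ωB97M-V/def2-TZVP gives 30.5 kcal/mol.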